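On seeing the structures, the forecaster thought of an azide adding across a terminal alkene to close a triazoline ring. The drawn reaction is `N#CC[N:1]=[N+:5]=[N-:4].N#CC[CH:9]=[CH2:7]>>N#CC[N:1]1[N:5]=[N:4][CH2:7][C@H:9]1CC#N`. In it partner A is `N#CC[N:1]=[N+:5]=[N-:4]`, which bears N1, N4 and N5, and partner B is `[CH2:7]=[CH:9]CC#N`, which bears C7 and C9. Two bonds form, N1-C9 and N4-C7, and the product carries a ring of five atoms with a cyanomethyl group on N1 and another on C9.

How high should the climb be? The forecaster reasoned that each cyano group stands one carbon away from the reacting atoms and would not conjugate with them. It thought that the pair should therefore behave like a plain alkyl azide and a plain terminal alkene. The forecaster argued that the azide would have to bend and the alkene would have to give up its pi bond with scant help from charge transfer, so the reaction was expected to be slow.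

How long should the two new bonds be at the saddle point? The forecaster judged the terminal alkene carbon to be the more open and the slightly more nucleophilic site. It reasoned that the bond from the terminal azide nitrogen to that carbon would be the more advanced one. The other bond joins the two substituted atoms, and the forecaster expected it to stay the longer of the two.

Where on the path should the saddle point lie? The forecaster pictured long forming bonds, a partly bent azide and an alkene only partly pyramidalised. Weighing this against the barrier and the heat of reaction it assumed, the forecaster concluded that the transition state would be central.

Now to the calculation, beginning with the geometry. The reacting atoms form a ring of five atoms at the saddle point, which has a single imaginary frequency of 401i cm-1. The optimised structure shows N1-C9 at 2.17 Å at the transition state. For this distance, the forecast of 2.30 Å for N1-C9 is 0.13 Å longer than the calculated value and counts as a hit.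

The second contact comes next, and the same structure has N4-C7 at 2.11 Å. The forecast of 2.12 Å for N4-C7 is 0.01 Å longer than the calculated value and counts as a hit. At the far end of the path the ring is closed, with N1-C9 at 1.47 Å at the product end of the path and N4-C7 at 1.48 Å.

What does the climb cost? A word on conventions is needed here: energies are given in electronic energy at ωB97M-V/def2-TZVP//B3LYP-D3(BJ)/def2-SVP in the gas phase, unless something else is named, and a barrier is counted from the complex of the two partners. Single points on the same geometries span several functionals: with the saddle point and the minima on both sides kept as optimised at B3LYP-D3(BJ)/def2-SVP, the barrier in electronic energy above the complex of the two partners in the gas phase comes to 18.1 kcal/mol at B3LYP-D3(BJ)/def2-SVP, 18.3 kcal/mol at B3LYP/6-31G(d), 22.2 kcal/mol at ωB97X-D/6-311+G(d,p), 21.4 kcal/mol at ωB97X-D/def2-SVP and 22.6 kcal/mol at ωB97M-V/def2-TZVP. The product side lies at a reaction energy of -27.3 kcal/mol in electronic energy between the minima at the two ends of the path at ωB97M-V/def2-TZVP//B3LYP-D3(BJ)/def2-SVP in the gas phase. The reference value for the climb itself is a 22.6 kcal/mol barrier in electronic energy above the complex of the two partners at ωB97M-V/def2-TZVP//B3LYP-D3(BJ)/def2-SVP in the gas phase. Set against that number, the blind forecast of 23.0 kcal/mol for the barrier in electronic energy above the complex of the two partners at ωB97M-V/def2-TZVP//B3LYP-D3(BJ)/def2-SVP in the gas phase lies 0.4 kcal/mol over the calculated value and counts as a hit.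

How far have the bonds come at the saddle point? For what follows, the bond orders are of Wiberg's kind, in the IAO basis and the charges are IAO charges, at B3LYP-D3(BJ)/def2-SVP. In the analysis of the path, along the path the bonds change in one stage. Bond by bond, N1-C9 has made 33% of its change in bond order at the transition state, and N4-C7 has made 38% of its change in bond order. The calculation adds that on average the two forming bonds stand at 36% of their change in bond order. As to the place of the saddle point on the path, the blind forecast that the transition state would be central does not hold: this is an early transition state.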